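Let us begin with what sits on the reacting atoms, so read this reaction with me: `CC(C)(C)c1cc[c:4]([N+:8]#[C-:3])cc1>>CC(C)(C)c1cc[c:4]([C:3]#[N:8])cc1`. As drawn, from left to right, this step is a rearrangement of an isocyanide to a nitrile.

What do you have on the left? You have a benzene ring of six carbons with two substituents, para to each other. One is a tert-butyl group, a quaternary carbon carrying three methyl groups. The other is the isocyano group, and that is where we look now.

Which atoms take part? There are three: C4, N8 and C3. C4 is a ring carbon with no hydrogen on it. It has two ring carbons as neighbours, each of them bearing a hydrogen, and its third partner on the left is N8. N8 is bonded to C4 on one side and joined to C3 by a triple bond on the other. As drawn, N8 carries a formal positive charge and C3 a formal negative charge. C3 is the terminal atom of the group, with no hydrogen and no further substituent.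

And the tert-butyl group? It is attached to the ring carbon opposite C4, and none of its atoms is a reacting atom.

What changes? Two bonds do: C4-C3 forms and C4-N8 breaks. One molecule stands on each side of the arrow, with the same atoms in both, and the ring and the tert-butyl group are drawn alike on the two sides.

What is new on the right? C4 now bears C3, and N8 is the terminal atom of a cyano group, with no formal charge left on either atom.

Geometries from B3LYP-D3(BJ)/def2-SVP; on them electronic energies in the gas phase, barriers from the reactant at its lowest located minimum.

The barrier of this step: 42.0 kcal/mol at B3LYP-D3(BJ)/def2-SVP; 39.2 kcal/mol at B3LYP-D3(BJ)/def2-TZVP; the move, -2.8 kcal/mol.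

In its class, 192 steps computed alike, the same change comes to -2.8 kcal/mol in the median and to between -3.4 kcal/mol and -2.5 kcal/mol in eight of ten: this step lies inside that span.

Add the class's median to a barrier at B3LYP-D3(BJ)/def2-SVP: in eight of ten or more of these steps the sum lay within 0.6 kcal/mol of the barrier at B3LYP-D3(BJ)/def2-TZVP; on a next step of the class allow for as much.

Held against this step: the sum, 39.2 kcal/mol, lies 0.0 kcal/mol from the barrier at B3LYP-D3(BJ)/def2-TZVP, 39.2 kcal/mol: inside the allowance.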